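`C[C:6](=[O:2])[C@@H:8](C(F)(F)F)[SiH:9](C)C>>C/[C:6]([O:2][SiH:9](C)C)=[CH:8]/C(F)(F)F`

`C[C:6](=[O:2])[C@H:8](c1ccoc1)[SiH:9](C)C>>C/[C:6]([O:2][SiH:9](C)C)=[CH:8]/c1ccoc1`

The pair shown is made of two reactions of a single class: each time, from left to right as drawn, a 1,3-shift of a silyl group from carbon to oxygen.

Both members share the same reacting framework. On each left-hand side, the carbonyl carbon C6 carries a methyl group and C8, and its double bond goes to O2. C8 is a stereocentre with one hydrogen and the silicon atom Si9, which bears two methyl groups and a hydrogen. On each right-hand side stands a silyl ether of an enol, with the silicon on oxygen and a carbon-carbon double bond. The Si9-O2 bond forms, and the Si9-C8 bond is lost. C6-O2 drops to a single bond, and C8-C6 rises to a double bond. One group differs between the two reactions: the trifluoromethyl member has a trifluoromethyl group at the position where the 3-furyl member has a 3-furyl ring, attached through a ring carbon. On the left-hand side, this group sits directly on C8, an atom whose bonds change, and C8 also holds Si9 and C6. On the right-hand side, the group is still on C8, now a member of the C8-C6 double bond, and C8 is linked to Si9 through C6 and O2.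

In the solvent model no structure is relaxed again: reactants and products stand as optimised in the gas phase; either member's reaction energy is a difference between the reactant and the product, each at its lowest located minimum: right-hand side less left-hand side; the four reaction energies are electronic energies, computed at B3LYP-D3(BJ)/def2-SVP; lower means more negative or less positive, and a lower member is named only where the two differ by more than 1.0 kcal/mol.

Taken in the gas phase, the reaction energy is -7.8 kcal/mol in the trifluoromethyl member's case and -11.3 kcal/mol in the 3-furyl member's; the two differ by 3.5 kcal/mol, with the 3-furyl member the lower.

The trifluoromethyl member has a reaction energy of -7.3 kcal/mol in a conductor-like polarizable continuum model of toluene, the 3-furyl member one of -10.5 kcal/mol; the two differ by 3.2 kcal/mol, with the 3-furyl member the lower.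

On paper, the 3-furyl member's reaction forwards and the trifluoromethyl member's backwards add up to an exchange, whose energy is the 3-furyl member's reaction energy less the trifluoromethyl member's.

The trifluoromethyl member's reaction energy shifts by +0.5 kcal/mol between the gas phase and the conductor-like model of toluene; the 3-furyl member's shifts by +0.8 kcal/mol; that takes the difference from -3.5 kcal/mol to -3.2 kcal/mol: a change of 0.3 kcal/mol.

For 196 counted pairs from 185 reactions of the class, by size, reaction energies shift by 1.0 kcal/mol in the median and differences change by 0.2 kcal/mol; eight in ten differences change by no more than 0.4 kcal/mol; for the 145 pairs that can be ranked in the gas phase, the ranking in the conductor-like model of toluene is the same in 143, reversed in none and too close to call in 2; this pair is one of the pairs counted for the class.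

If a pair is a new one of this class, carry the difference in the gas phase over unchanged; eight times out of ten the difference in the conductor-like model of toluene lies within 0.4 kcal/mol of that; in 143 of the 145 ranked pairs the lower member stays the same; a difference changes by 0.2 kcal/mol in the median, a reaction energy on its own shifts by 1.0 kcal/mol: at least twice as much; whether the continuum model is right in itself, these counts do not say.

This pair's own difference changes by 0.3 kcal/mol between the two settings, within the rule's 0.4 kcal/mol; the ranking is the same both times: the 3-furyl member lies lower in the gas phase and in the conductor-like model of toluene.

How often such an estimate holds was counted on some computed cases of the class; for further cases it may hold less often.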